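`CC[C@@:9]1(c2ccco2)[CH2:8][C:4](=O)[O:5]1`

The bonds at issue are C8-C4 and C9-O5, in the step `CC[C@@:9]1(c2ccco2)[CH2:8][C:4](=O)[O:5]1>>CC[C:9](c1ccco1)=[CH2:8].O=[C:4]=[O:5]`. The step drawn here, read from left to right, is a loss of carbon dioxide from a beta-lactone ([2+2] cycloreversion to an alkene).

On the left stands a single molecule, `CC[C@@:9]1(c2ccco2)[CH2:8][C:4](=O)[O:5]1`, a cyclic ester with four ring atoms. In the ring, C4 is the carbonyl carbon of the ester and O5 is its ring oxygen. C8 is a methylene carbon with two hydrogens. C9 is a stereocentre that carries an ethyl group and a furan ring, attached through the furan carbon next to the furan oxygen. On the right stand two molecules: `[CH2:8]=[C:9](CC)c1ccco1`, an alkene with a furan ring on one of its carbons, and `O=[C:4]=[O:5]`, carbon dioxide. C8-C4 breaks and C9-O5 breaks, which places C8 and C9 in the alkene and C4 and O5 in carbon dioxide. No bond forms between atoms that are unbonded on the left. C8-C9 rises to a double bond, with C8 as the methylene end of the alkene, and C9 is a stereocentre on the left side alone. O5-C4 rises to a double bond, the second such bond at C4.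

Everything here is at B3LYP-D3(BJ)/def2-SVP in the gas phase, the geometries and harmonic frequencies too; the two reaction energies told here are taken between the separate, relaxed molecules of the two sides, as the product side's energy less the reactant side's; throughout this class one molecule becomes two. A correction of -2.3 kcal/mol leads from this step's reaction energy of -11.1 kcal/mol in electronic energy to -13.4 kcal/mol with zero-point energy. Every vibration keeps some energy even at absolute zero, its zero-point energy; one molecule ends as two, so some vibrations have turned into free motion, and the product side holds less zero-point energy. Over all 8,144 computed steps in which one molecule becomes two, whatever their class, none larger than 24 non-hydrogen atoms, around a median of -3.8 kcal/mol, four in five of the corrections lie from -5.0 kcal/mol to -2.4 kcal/mol; without a class to go by, the estimate is the electronic reaction energy less 3.8 kcal/mol, give or take 1.4 kcal/mol. For the 172 steps counted in this class alone the correction has a median of -2.6 kcal/mol and spans -3.2 kcal/mol to -2.3 kcal/mol in four cases of five; the step told here stands at the upper end of that range. On a further step of the class the estimate of the reaction energy with zero-point energy is its electronic reaction energy less 2.6 kcal/mol, give or take 0.6 kcal/mol, that range's farthest reach from its median; a margin here is on the correction alone, not on the reaction energy's own accuracy. Here the rule by the count of molecules yields -14.9 kcal/mol and the calculation -13.4 kcal/mol: a gap of 1.5 kcal/mol, outside that rule's margin of 1.4 kcal/mol. By the class's rule the estimate is -11.1 kcal/mol less 2.6 kcal/mol, or -13.7 kcal/mol: a gap of 0.3 kcal/mol to the computed -13.4 kcal/mol, inside that rule's margin of 0.6 kcal/mol; of the two the class's rule lands nearer.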